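`FC(F)[C:3]1=[CH:8][C:1](=[O:4])[C:6](=[O:9])[O:7]1>>FC(F)[C:3]([CH:8]=[C:1]=[O:4])=[O:7].[C-:6]#[O+:9]`

`Fc1cc(F)cc([C:3]2=[CH:8][C:1](=[O:4])[C:6](=[O:9])[O:7]2)c1>>Fc1cc(F)cc([C:3]([CH:8]=[C:1]=[O:4])=[O:7])c1.[C-:6]#[O+:9]`

Read from left to right, both reactions drawn here are of one class: each is a loss of carbon monoxide from a furan-2,3-dione to an alpha-oxoketene.

One thing differs between the two structures: the group on C3, difluoromethyl in the difluoromethyl member and 3,5-difluorophenyl in the 3,5-difluorophenyl member. The difluoromethyl group is a single carbon carrying two fluorines and a hydrogen. The 3,5-difluorophenyl group is a benzene ring with fluorines at its two meta positions, joined to C3 through a ring carbon. The rest of the drawing is shared by both members.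

The reactant is a five-membered ring of four carbons and one oxygen. Going round it: C3, C8, C1, C6, O7, and back to C3. C3 and C8 share the ring double bond, C8 carries a hydrogen, and C1 and C6 are neighbouring carbonyl carbons with O4 and O9 as their oxygens.

Two bonds break, O7-C6 and C6-C1, and no bond forms between atoms that were apart. C6 departs with O9 as carbon monoxide, C6-O9 rising to a triple bond, and the ring opens into a chain. O7-C3 rises to a double bond, which makes C3 a ketone carbon. C8-C3 drops to a single bond. C1-C8 rises to a double bond, which gives the ketene unit of C8, C1 and O4.

C3 keeps all its neighbours, so the varied group sits on an atom that neither gains nor loses a bond partner. That atom is joined to O7, one end of the breaking O7-C6 bond, which puts the group next to a reacting atom. C8 stands between C3 and C1, the nearest end of C6-C1. The group stays on C3 in the alpha-oxoketene.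

The two barriers have one kind of zero: the reactant at its lowest located minimum; no lower barrier is named where the two lie within 1.0 kcal/mol; the barriers are told in electronic energy, all of them at B3LYP-D3(BJ)/def2-SVP; both media are asked on one set of geometries, optimised in the gas phase.

The barriers in the gas phase are 23.9 kcal/mol for the difluoromethyl member and 27.6 kcal/mol for the 3,5-difluorophenyl member: the two lie 3.7 kcal/mol apart, and the difluoromethyl member has the lower barrier.

The difluoromethyl member comes to a barrier of 25.4 kcal/mol in a conductor-like polarizable continuum model of toluene, the 3,5-difluorophenyl member to one of 29.4 kcal/mol: the two lie 4.0 kcal/mol apart, and the difluoromethyl member has the lower barrier.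

Going from the gas phase to the conductor-like model of toluene, the barrier of the difluoromethyl member moves by +1.5 kcal/mol, that of the 3,5-difluorophenyl member by +1.8 kcal/mol; the gap between the two, counted as the 3,5-difluorophenyl member's barrier less the difluoromethyl member's, changes from +3.7 kcal/mol to +4.0 kcal/mol, by 0.3 kcal/mol.

With 345 pairs of 238 reactions of this class counted, the sizes of the moves have these medians: 1.6 kcal/mol for a barrier, 0.2 kcal/mol for a gap; for eight of ten gaps the move is 0.5 kcal/mol or less; 196 of the pairs have a gap that is called in the gas phase: in the conductor-like model of toluene the order is kept in 185 of these, turned round in none and too close to call in 11; the count holds this pair too.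

When a further pair of the class is taken up, what the gap is in the gas phase serves as the estimate in the conductor-like model of toluene, and 0.5 kcal/mol is what eight of ten keep within; a single barrier is another matter: its median move, 1.6 kcal/mol, is at least twice the gap's, 0.2 kcal/mol; these numbers are on the change of medium alone, not on how true the continuum model is.

For this pair the gap's move is 0.3 kcal/mol: within the 0.5 kcal/mol of eight in ten; and the order stands: the lower barrier is the difluoromethyl member's in the gas phase and in the conductor-like model of toluene.

How often such an estimate holds was counted on some computed cases of the class; for further cases it may hold less often.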